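We have two molecules on the board, `CC[C:9]#[N+:8][CH2-:5]` and `COC(=O)C[C:6](C)=[CH2:3]`. Let us take the first one from end to end, in no hurry. C5 is a bare methylene carbon with a formal negative charge, and it is bonded to N8, which has a formal positive charge. At the other end, C9 is triply bonded to N8 and carries an ethyl group. Now the second molecule. Its double bond joins C3 and C6. C3 is a plain methylene end with only hydrogens on it. C6 carries a methyl group and a methylene group, and that methylene leads on to the ester group. We see that the ester group stands one carbon away from C6.

Each molecule brings one substituted carbon and one unsubstituted carbon, and there are two ways to join the ends. On the substituted carbon at substituted carbon path, drawn as `CC[C:9]#[N+:8][CH2-:5].COC(=O)C[C:6](C)=[CH2:3]>>CC[C:9]1=[N:8][CH2:5][CH2:3][C@@:6]1(C)CC(=O)OC`, C9-C6 forms and C5-C3 forms, and we arrive at `CCC1=NCC[C@@]1(C)CC(=O)OC`. On the substituted carbon at unsubstituted carbon path, drawn as `CC[C:9]#[N+:8][CH2-:5].COC(=O)C[C:6](C)=[CH2:3]>>CC[C:9]1=[N:8][CH2:5][C@:6](C)(CC(=O)OC)[CH2:3]1`, C9-C3 forms and C5-C6 forms, and we arrive at `CC[C:9]1=[N:8][CH2:5][C@:6](C)(CC(=O)OC)[CH2:3]1`. Either product has a five-membered ring. On both paths the two new bonds form in the same step, the double bond between C3 and C6 drops to a single bond, and the triple bond between C9 and N8 drops to a double bond. In both products C6 is bonded to four carbons.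

Let us now hear a forecast made blind, from the structures alone. The forecaster reasoned that C6 would pair with the small methylene end C5 and that C9 would pair with the open methylene C3. The forecaster argued that joining C9 to C6 would set the ethyl group against a methyl group and an ester-bearing methylene and would raise the saddle point. The forecaster thought that C5 would be the nucleophilic end and that C9 would be the electrophilic end, which is probably mistaken, since in a simple nitrile ylide the nucleophilic end is usually the nitrile carbon, here C9. From that premise, the forecaster reasoned that C5 would favour C6 as a carbon able to stabilise developing positive character and that C9 would favour the exposed C3. The forecaster expected that the substituted carbon at unsubstituted carbon path would have the lower barrier. The forecaster guessed a size for that gap as well.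

From here on, energies are given in electronic energy at ωB97M-V/def2-TZVP//B3LYP-D3(BJ)/def2-SVP in the gas phase and a barrier is counted from the separated molecules, unless something else is named. The blind forecast that the substituted carbon at unsubstituted carbon path would have the lower barrier does not hold: the barrier in electronic energy above the separated molecules at ωB97M-V/def2-TZVP//B3LYP-D3(BJ)/def2-SVP in the gas phase on the substituted carbon at unsubstituted carbon path, 7.9 kcal/mol, is higher than that on the substituted carbon at substituted carbon path, 5.6 kcal/mol. On the size of the split, the blind forecast of 2.5 kcal/mol for the gap by which the substituted carbon at unsubstituted carbon path would lie below the other, both barriers taken in electronic energy above the separated molecules at ωB97M-V/def2-TZVP//B3LYP-D3(BJ)/def2-SVP in the gas phase, came out 4.8 kcal/mol too large.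

Now we walk each path to its transition state. To follow the new bonds we need a yardstick, and by bond order is meant the Wiberg bond order in the IAO basis, at B3LYP-D3(BJ)/def2-SVP. On the path we drew to the left of the board, the pairs are C9 with C6 and C5 with C3. C9-C6 has made 23% of its change in bond order at the transition state of the substituted carbon at substituted carbon path, and C5-C3 has made 25% of its change in bond order. For this pair, C5-C3 and C9-C6 are about equally far along at the transition state of the substituted carbon at substituted carbon path. We move across the board, where the pairs are C9 with C3 and C5 with C6. C9-C3 has made 24% of its change in bond order at the transition state of the substituted carbon at unsubstituted carbon path, and C5-C6 has made 22% of its change in bond order. For this second pair, C9-C3 and C5-C6 are about equally far along at the transition state of the substituted carbon at unsubstituted carbon path.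

Where do the two transition states stand along their paths? The transition state is early in both paths. When we lay one path over the other, the two paths are about the same in the mean share of their change in bond order that the two forming bonds have made and the synchronicity, all at the transition state.

Back to the energies of the two saddle points. Writing them side by side, we note that the barrier in electronic energy above the separated molecules at ωB97M-V/def2-TZVP//B3LYP-D3(BJ)/def2-SVP in the gas phase of the substituted carbon at unsubstituted carbon path lies 2.3 kcal/mol above that of the substituted carbon at substituted carbon path. The substituted carbon at substituted carbon path is favoured over the substituted carbon at unsubstituted carbon path, of the paths computed.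

Now the product side of the board. The reaction energy in electronic energy between the separate, relaxed molecules of the two sides at ωB97M-V/def2-TZVP//B3LYP-D3(BJ)/def2-SVP in the gas phase on the substituted carbon at unsubstituted carbon path, -80.1 kcal/mol, is lower than that on the substituted carbon at substituted carbon path, -77.5 kcal/mol.

One last look at the barriers. The barrier in electronic energy above the separated molecules at B3LYP-D3(BJ)/def2-SVP in the gas phase on the substituted carbon at substituted carbon path, 1.8 kcal/mol, is lower than that on the substituted carbon at unsubstituted carbon path, 4.9 kcal/mol.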